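`O=[C:3]1[CH2:4][C@:9](c2ccccc2)(c2ccccc2F)[O:1]1>>O=[C:3]=[O:1].Fc1ccccc1[C:9](c1ccccc1)=[CH2:4]`

`O=[C:3]1[CH2:4][C@@:9](c2ccccc2)(c2ccc(Cl)cc2)[O:1]1>>O=[C:3]=[O:1].Clc1ccc([C:9](c2ccccc2)=[CH2:4])cc1`

The pair shown is made of two reactions of a single class: from left to right as drawn, a loss of carbon dioxide from a beta-lactone ([2+2] cycloreversion to an alkene) each time.

In both the 2-fluorophenyl member and the 4-chlorophenyl member, the left-hand side is one molecule, a beta-lactone whose four-membered ring holds three carbons and one oxygen. The ring runs from O1 to C3, C4 and C9 and back to O1: C3 is the carbonyl carbon, C4 is a methylene carbon, and C9 bears two aryl groups. Each right-hand side holds two molecules. Carbon dioxide contains C3, O1 and the carbonyl oxygen; the alkene contains C4 and C9 with the aryl groups. Two ring bonds are gone on the right-hand side: C4-C3 breaks and C9-O1 breaks. The other two ring bonds each gain a second bond: C4-C9 rises to a double bond in the alkene, and O1-C3 rises to a double bond in carbon dioxide. The ring is gone, and no pair of atoms is bonded on the right-hand side that was unbonded on the left. The one group that differs is an aryl group on C9: 2-fluorophenyl in the 2-fluorophenyl member, 4-chlorophenyl in the 4-chlorophenyl member. On the left-hand side it stands on C9, a ring atom whose bonds change; on the right-hand side it stands on the same atom, now one end of the alkene. The halogen lies off the reacting atoms: fluorine on the aryl carbon adjacent to the one bonded to C9, chlorine on the aryl carbon opposite it.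

What is compared throughout is the electronic reaction energy in the gas phase; at neither level is a structure relaxed again: reactants and products stand as optimised at B3LYP-D3(BJ)/def2-SVP; either member's reaction energy is a difference between the separate, relaxed molecules of the two sides: right-hand side less left-hand side; a difference of 1.0 kcal/mol or less is too close to call; above that, the lower reaction energy is the more negative or less positive one.

For the reaction energy at M06-2X/def2-TZVP the calculation returns -11.6 kcal/mol for the 2-fluorophenyl member and -13.3 kcal/mol for the 4-chlorophenyl member; the 4-chlorophenyl member's reaction energy is the lower of the two, by 1.7 kcal/mol.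

The reaction energies at ωB97M-V/def2-TZVP are -9.2 kcal/mol (the 2-fluorophenyl member) and -10.7 kcal/mol (the 4-chlorophenyl member); the difference comes to 1.5 kcal/mol, and the lower value belongs to the 4-chlorophenyl member.

The difference, the 4-chlorophenyl member's reaction energy less the 2-fluorophenyl member's, is itself a reaction energy: that of a formal exchange, the 4-chlorophenyl member's reaction run forwards and the 2-fluorophenyl member's run backwards.

Between M06-2X/def2-TZVP and ωB97M-V/def2-TZVP the shifts in reaction energy are +2.4 kcal/mol for the 2-fluorophenyl member, +2.6 kcal/mol for the 4-chlorophenyl member; the difference between the two changes by 0.2 kcal/mol, from -1.7 kcal/mol to -1.5 kcal/mol.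

From 106 reactions of this class 196 pairs were formed and counted: one reaction energy shifts by 1.7 kcal/mol and a pair's difference by 0.3 kcal/mol (median sizes); in eight pairs out of ten the difference changes by 0.5 kcal/mol at most; a lower member is named at M06-2X/def2-TZVP in 140 pairs; at ωB97M-V/def2-TZVP that member stays lower in 137, gives way in none, and the call is too close in 3; this pair was itself counted.

In the case of one more pair from this class, estimate the difference at ωB97M-V/def2-TZVP by the one at M06-2X/def2-TZVP; eight times out of ten the two lie within 0.5 kcal/mol; the ranking is kept in 137 of 140 ranked pairs; one reaction energy alone shifts by 1.7 kcal/mol in the median, at least double the 0.3 kcal/mol of a difference; the accuracy of either level is not what these counts test.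

Carried over unchanged, this pair's difference would be off by 0.2 kcal/mol, within the 0.5 kcal/mol allowed; the ranking is the same both times: the 4-chlorophenyl member lies lower at M06-2X/def2-TZVP and at ωB97M-V/def2-TZVP.

How often such an estimate holds was counted on some computed cases of the class; for further cases it may hold less often.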